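Question: for the step `Cc1ccc([N:9]=[N+:4]=[N-:5])cc1.Br[C:6]#[CH:8]>>Cc1ccc(-[n:9]2[n:4][n:5][c:6](Br)[cH:8]2)cc1`, how high is the barrier and what does the transition state look like?

The forecaster reasoned from what the drawing offers: the structures, the bonds that change, the level and the medium. No number of the calculation lay before it. The step drawn here, read from left to right, is a 1,3-dipolar cycloaddition of an azide to an alkyne. Partner A is `Cc1ccc([N:9]=[N+:4]=[N-:5])cc1`, which bears N4, N5 and N9, and partner B is `[CH:8]#[C:6]Br`, which bears C6 and C8.

The drawing is read as follows. A benzene ring carries a methyl group and, opposite it, a chain of three nitrogens, with N9 on the ring, N4 in the middle and N5 at the free end. The other molecule is a two-carbon triple bond with bromine on C6 and hydrogen on C8. Two bonds form, N9-C8 and N5-C6. The drawn product holds a five-membered ring. In that product the bromine still stands on C6, the hydrogen on C8 and the methyl-bearing ring on N9.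

The forecaster reasoned that neither partner was strongly activated. It thought that a lone bromine was all the alkyne had to offer. It expected a weak pairing of the highest occupied orbital of partner A with the lowest unoccupied orbital of partner B. The forecaster inferred its figure for the barrier above the complex from that weak pairing. For the two forming bonds, the forecaster reasoned that the aryl group on N9 would keep N9-C8 the longer one. It expected N5 to attack C6 as a nucleophile and N5-C6 to be the shorter one. It pictured both forming bonds as partial at the saddle point, with the azide only beginning to bend. The forecaster concluded that the transition state would be central.

The calculation now takes over, starting from the shape of the path. The path runs in one stage, and its saddle point carries a single imaginary frequency of 429i cm-1.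

How high is that saddle point? Unless the sentence names something else, read every energy as electronic energy at ωB97M-V/def2-TZVP on geometries from B3LYP-D3(BJ)/def2-SVP in the gas phase and every barrier as measured from the complex of the two partners. On the height itself, on the geometries optimised at B3LYP-D3(BJ)/def2-SVP, the saddle point's and those of the minima on both sides, the barrier in electronic energy above the complex of the two partners in the gas phase comes to 20.1 kcal/mol at B3LYP-D3(BJ)/def2-SVP, 22.1 kcal/mol at B3LYP-D3(BJ)/def2-TZVP, 21.4 kcal/mol at PBE0-D3(BJ)/def2-TZVP, 23.9 kcal/mol at ωB97X-D/def2-SVP and 24.1 kcal/mol at ωB97M-V/def2-TZVP. The blind forecast of 24.0 kcal/mol for the barrier in electronic energy above the complex of the two partners at ωB97M-V/def2-TZVP//B3LYP-D3(BJ)/def2-SVP in the gas phase proved 0.1 kcal/mol too low, which counts as a hit. For the balance of the whole step, the calculation assigns the path a reaction energy that comes to -72.4 kcal/mol between the minima at the two ends of the path, in electronic energy at ωB97M-V/def2-TZVP//B3LYP-D3(BJ)/def2-SVP in the gas phase.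

Now the geometry of the saddle point. The optimised structure has N9-C8 at 2.19 Å at the transition state. The forecast of 2.30 Å for N9-C8 proved 0.11 Å too long, which counts as a hit. The other forming bond appears with N5-C6 at 2.21 Å. The forecast of 2.12 Å for N5-C6 proved 0.09 Å too short, which counts as a hit. Set side by side, N9-C8 at the transition state, 2.19 Å, and N5-C6, 2.21 Å, are about the same. The finished ring holds N9-C8 at 1.36 Å at the product end of the path and N5-C6 at 1.36 Å. The motion across the saddle point divides between the two bonds: of the stretching of the two forming bonds in the imaginary mode, N9-C8 makes up 34%, and of the stretching of the two forming bonds in the imaginary mode, N5-C6 makes up 66%.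

How far have the bonds come at this point? Bond orders are Wiberg bond orders in the IAO basis and charges are IAO charges, at B3LYP-D3(BJ)/def2-SVP. The forming bonds carry a bond order of 0.27 for N9-C8 at the transition state and a bond order of 0.28 for N5-C6. The bonds of the partners themselves stand with a bond order of 2.15 for N4-N5 and a bond order of 2.52 for C8-C6. On the side of the charges, partner A has given up 0.03 e of charge at the transition state, and partner B has taken up 0.03 e of charge at the transition state. In terms of progress, N9-C8 has made 22% of its change in bond order at the transition state, and N5-C6 has made 21% of its change in bond order. N9-C8 and N5-C6 are about equally far along at the transition state. On average the two forming bonds stand at 21% of their change in bond order at the transition state. The blind forecast that the transition state would be central does not hold: this is an early transition state.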